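Start with what you can read off the board. The azide `N#CC[N:1]=[N+:8]=[N-:4]` is a chain of three nitrogens, N1, N8 and N4. N1 carries a methylene group, and that methylene carries a cyano group. N4 is the terminal nitrogen and bears no group at all. The alkyne `[CH:7]#[C:5]c1cccnc1` also has two distinct ends: C5 bears a pyridine ring, while C7 bears a hydrogen.

What can these two partners do? Each end of the azide must bond to one end of the alkyne, and that allows two pairings. One pairing forms N1-C5 and N4-C7, which puts the substituted carbon at the substituted nitrogen and leads to `N#CC[n:1]1[n:8][n:4][cH:7][c:5]1-c1cccnc1`. The rival pairing forms N1-C7 and N4-C5, which puts the substituted carbon at the terminal nitrogen and leads to `N#CCn1cc(-c2cccnc2)nn1`. Either product holds a five-membered ring of three nitrogens and two carbons.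

Which pairing would you bet on from the drawings alone? Here is how a blind forecaster went about it. The forecaster reasoned that the cyano group would make the azide the electrophilic partner. The forecaster reasoned that C7 should carry the larger coefficient in the occupied pi orbital of the alkyne. It reasoned that C7 would then pair with N4 and C5 with N1. The forecaster argued that this pairing would favour the path with the substituted carbon at the substituted nitrogen. The forecaster argued that the same path would bring the pyridine ring into contact with the cyanomethyl group on N1. The forecaster judged that this contact would outweigh the electronic bias. The forecaster expected that the substituted carbon at terminal nitrogen path would have the lower barrier. It expected a definite figure for the gap as well.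

What follows is electronic energy at ωB97M-V/def2-TZVP on geometries from B3LYP-D3(BJ)/def2-SVP in the gas phase wherever nothing else is named, with each barrier counted from the separated molecules. As for the order of the two barriers, the blind forecast that the substituted carbon at terminal nitrogen path would have the lower barrier does not hold: the barrier in electronic energy above the separated molecules at ωB97M-V/def2-TZVP//B3LYP-D3(BJ)/def2-SVP in the gas phase on the substituted carbon at substituted nitrogen path, 17.8 kcal/mol, is lower than that on the substituted carbon at terminal nitrogen path, 19.6 kcal/mol. The blind forecast of 1.2 kcal/mol for the gap by which the substituted carbon at terminal nitrogen path would lie below the other, both barriers taken in electronic energy above the separated molecules at ωB97M-V/def2-TZVP//B3LYP-D3(BJ)/def2-SVP in the gas phase, came out 3.0 kcal/mol too large.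

How wide is the gap in the calculation? The barrier in electronic energy above the separated molecules at ωB97M-V/def2-TZVP//B3LYP-D3(BJ)/def2-SVP in the gas phase of the substituted carbon at substituted nitrogen path lies 1.8 kcal/mol below that of the substituted carbon at terminal nitrogen path. The substituted carbon at substituted nitrogen path is favoured over the substituted carbon at terminal nitrogen path, of the paths computed.

Now follow each path to its transition state, and ask what the forming bonds and the atoms around them are doing there. By bond order is meant the Wiberg bond order in the IAO basis, by charge the IAO charge, at B3LYP-D3(BJ)/def2-SVP. Where on the way to the product does each saddle point sit? The transition state is early in both paths. Next, what do the two saddle points share? The two paths are about the same in the mean share of their change in bond order that the two forming bonds have made, the charge on N1 and the charge on N4, all at the transition state.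

Turn now to what differs, one question at a time. Take the two forming bonds of each path, and ask how they stand relative to one another. The synchronicity at the transition state of the substituted carbon at substituted nitrogen path, 0.87, is smaller than that at the transition state of the substituted carbon at terminal nitrogen path, 0.96. Looking at the bonds themselves, N1-C7 and N4-C5 are about equally far along at the transition state of the substituted carbon at terminal nitrogen path.

What about the alkyne carbons? Stay with the two atoms of the old triple bond, C5 with its ring and C7 with its hydrogen. One structure holds C5 with a charge of 0.00 e at the transition state of the substituted carbon at substituted nitrogen path beside C7 with a charge of -0.20 e. The other holds C5 with a charge of -0.04 e at the transition state of the substituted carbon at terminal nitrogen path beside C7 with a charge of -0.18 e.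

Now go on to the products. In one, the pyridine ring sits on the ring carbon bonded to N1, the nitrogen with the cyanomethyl group. In the other, it sits on the ring carbon bonded to N4. What does each path release? The reaction energy in electronic energy between the separate, relaxed molecules of the two sides at ωB97M-V/def2-TZVP//B3LYP-D3(BJ)/def2-SVP in the gas phase on the substituted carbon at substituted nitrogen path, -72.9 kcal/mol, is higher than that on the substituted carbon at terminal nitrogen path, -74.2 kcal/mol.

One last look, at the functional that supplied the geometries, which gives barriers of its own. The barrier in electronic energy above the separated molecules at B3LYP-D3(BJ)/def2-SVP in the gas phase on the substituted carbon at terminal nitrogen path, 13.9 kcal/mol, is higher than that on the substituted carbon at substituted nitrogen path, 11.8 kcal/mol.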